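Notes to self, reading `O=C(Nc1ccccc1)Nc1c2ncc(cc2[n:4]cc1)-c1cnn(c1)C.c1(ccc(F)cc1)[CH2:8][Br:2]>>c1c(-c2cnc3c(c2)[n+:4]([CH2:8]c2ccc(F)cc2)ccc3NC(=O)Nc2ccccc2)cn(C)n1.[Br-:2]` from the structures. N4 is a ring nitrogen with no substituent, and its two neighbours are a ring carbon bearing hydrogen and a ring-fusion carbon. The ring that holds N4 also carries the phenylurea group, on the carbon opposite N4. The second ring of the fused pair has a ring nitrogen of its own and carries the methylated pyrazole ring. C8 is a methylene carbon bearing Br2 and the fluorophenyl ring.

The step is a halide displacement at carbon by the ring nitrogen of a pyridine-type ring.

Two bonds change: N4-C8 forms and C8-Br2 breaks. In the product N4 bears a formal positive charge, and bromide stands apart as the anion.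

How high is the barrier of this step? And which kind of energy and which zero belong to each value quoted for it?

One convention for these notes: energies are gas-phase electronic energy, measured from the separated molecules, where nothing else is named. The origin of both geometries and energies is the neural network potential OrbMol v2.

Bare electronic energy comes first, and here the step has a barrier that comes to 18.8 kcal/mol above the separate molecules, in electronic energy. A single starting conformer lies behind the barrier.

What about free energy? The treatment of low modes after Grimme gives each vibration an entropy between that of a harmonic oscillator and that of a free rotor, the softer the vibration the closer to the rotor, while zero-point energy and enthalpy stay harmonic. With that treatment this step has a barrier that comes to 33.8 kcal/mol above the separated molecules, in free energy (298 K, 1 atm, low modes after Grimme). Free energy instead of electronic energy lifts the barrier counted from the separate molecules by 15.0 kcal/mol.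

Now the zero itself. Two partners offer two places to count from, so what does the other one give? The second zero gives the step a barrier that comes to 26.4 kcal/mol above the two partners' complex, in electronic energy. From the complex of the two partners the electronic barrier is 7.6 kcal/mol higher than from the separated molecules. The free-energy counterpart is a barrier that comes to 27.5 kcal/mol above the complex of the two partners, in free energy. The potential was trained to match ωB97M-V/def2-TZVPD.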